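Let us start with the bonds, and you can follow them on `C/[N:2]=[C:9](\N)[CH:4](O)[C:8]#N>>C[N:2]([C:8]#N)/[C:9](N)=[CH:4]\O`. One bond forms, N2-C8. One bond breaks, C4-C8. Look at what that means for the cyano group: its carbon, C8, leaves the carbon C4, which carries the hydroxyl group, and ends up on the nitrogen N2, which carries the methyl group. Between C4 and N2 stands C9, the carbon with the amino group. In the reactant `C/[N:2]=[C:9](\N)[CH:4](O)[C:8]#N` C9-N2 is drawn double, and in the product it drops to a single bond. C4-C9 is drawn single in the reactant, and in the product `CN(C#N)/C(N)=C\O` it rises to a double bond.

Which atoms take part at the saddle point? N2, C9, C4 and C8, and there they form a ring of four atoms.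

Now you need a convention for the energies. Here it is: barriers are counted from the minimum at the reactant end of the path; unless something else is named they are given in electronic energy, in the gas phase, at B3LYP-D3(BJ)/def2-SVP. The saddle point and the minima on both sides were optimised at that level, and every other level is a single point on those structures.

How high is the barrier? For this migration the calculation finds a barrier in electronic energy above the minimum at the reactant end of the path at B3LYP-D3(BJ)/def2-SVP in the gas phase that comes to 57.9 kcal/mol. And what separates the two ends of the path? The same level yields a 9.9 kcal/mol reaction energy in electronic energy between the minima at the two ends of the path at B3LYP-D3(BJ)/def2-SVP in the gas phase.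

What does each of the other levels make of this saddle point? Take them one by one. Begin with the level whose name lacks the dispersion term, where the step has a barrier in electronic energy above the minimum at the reactant end of the path at B3LYP/def2-SVP//B3LYP-D3(BJ)/def2-SVP in the gas phase that comes to 58.1 kcal/mol. As for the shift, in electronic energy in the gas phase, the change from B3LYP-D3(BJ)/def2-SVP to B3LYP/def2-SVP//B3LYP-D3(BJ)/def2-SVP moves the barrier, counted from the minimum at the reactant end of the path, by 0.3 kcal/mol, which counts as about the same. The two minima are separated here by a 10.7 kcal/mol reaction energy in electronic energy between the minima at the two ends of the path at B3LYP/def2-SVP//B3LYP-D3(BJ)/def2-SVP in the gas phase.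

Next in line stands a level with another name and another basis set, and it assigns the step a barrier in electronic energy above the minimum at the reactant end of the path at M06-2X/def2-TZVP//B3LYP-D3(BJ)/def2-SVP in the gas phase that comes to 62.7 kcal/mol. Set against the geometry's own level, in electronic energy in the gas phase, the change from B3LYP-D3(BJ)/def2-SVP to M06-2X/def2-TZVP//B3LYP-D3(BJ)/def2-SVP raises the barrier, counted from the minimum at the reactant end of the path, by 4.8 kcal/mol. For the two ends you get an 11.9 kcal/mol reaction energy in electronic energy between the minima at the two ends of the path at M06-2X/def2-TZVP//B3LYP-D3(BJ)/def2-SVP in the gas phase.

One level remains, and for it the result is a barrier in electronic energy above the minimum at the reactant end of the path at ωB97M-V/def2-TZVP//B3LYP-D3(BJ)/def2-SVP in the gas phase that comes to 62.7 kcal/mol. Here too you ask for the shift: in electronic energy in the gas phase, the change from B3LYP-D3(BJ)/def2-SVP to ωB97M-V/def2-TZVP//B3LYP-D3(BJ)/def2-SVP raises the barrier, counted from the minimum at the reactant end of the path, by 4.8 kcal/mol. Between the ends of the path this last level places a 13.8 kcal/mol reaction energy in electronic energy between the minima at the two ends of the path at ωB97M-V/def2-TZVP//B3LYP-D3(BJ)/def2-SVP in the gas phase.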